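Look at the reactant, `[H]/N=[CH:9]\[CH:3](C)[C:8]#[CH:2]`, and ask which groups sit on the reacting atoms. C3 is a saturated carbon that carries a methyl group, one hydrogen, the imine carbon C9 and the alkyne carbon C8. C8 is triply bonded to C2, and C2 holds only a hydrogen. C9 is doubly bonded to a nitrogen that bears a hydrogen. Now put the product beside it: `[H]/N=[CH:9]\[CH:2]=[C:8]=[CH:3]C`. What has changed? C9-C3 breaks and C9-C2 forms. In the drawing the triple bond C2-C8 drops to a double bond, and C3-C8 rises to a double bond, so three carbons now stand in a cumulated row. The imine group and the methyl group are drawn the same on both sides. The four reacting atoms C9, C3, C8 and C2 form a ring of four atoms at the saddle point.

What would one expect from the drawings alone? The forecaster reasoned that a four-membered ring for a shift of one carbon across three atoms should gain nothing from smooth delocalisation. It pictured C9 with two long partial bonds that would be close to equal in length. The forecaster argued that radical-like character spread over both fragments would ease the cost somewhat, but that cleaving a whole carbon-carbon single bond with weak compensation would demand a high price. It reasoned that a stretched single bond should give up more of its order than a new bond wins at the same distance, so the breaking bond was expected to be further along.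

Now the geometry. How long are the two partial bonds? For the ring the calculation gives 2.11 Å for C9-C2 and 2.16 Å for C9-C3 at the transition state. On the forming bond: the forecast of 2.18 Å for C9-C2 is 0.07 Å longer than the calculated value and counts as a hit. On the breaking bond: the forecast of 2.12 Å for C9-C3 is 0.04 Å shorter than the calculated value and counts as a hit.

Lengths tell you where the atoms are; how much bonding is there? A word on terms: by bond order is meant the Wiberg bond order in the IAO basis, by charge the IAO charge, at B3LYP-D3(BJ)/def2-SVP on the data set's geometries. The calculation finds C9-C2 with a bond order of 0.32 at the transition state and C9-C3 with a bond order of 0.32. The same bond order is a different share of each bond's change: C9-C2 stands at 29% of its change in bond order, and C9-C3 stands at 69% of its change in bond order. On the two compared: the blind forecast that C9-C3 would be further along than C9-C2 at the transition state holds: at the transition state, C9-C2 is less advanced than C9-C3. And the carbon chain under C9? There the calculation gives C3-C8 with a bond order of 1.30 at the transition state and C2-C8 with a bond order of 2.24. Which side does the saddle point look like? Here, on average the two forming and breaking bonds stand at 49% of their change in bond order, and this is a central transition state.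

Only now do you ask about energy. The convention: energies are given in electronic energy at B3LYP-D3/TZVP in the gas phase, unless something else is named, and a barrier is counted from the reactant as the data set optimised it on its own. Bond orders and charges are ours, at B3LYP-D3(BJ)/def2-SVP on the geometries of the RGD1 data set; the energies are that set's own, at B3LYP-D3/TZVP; the set assigned the saddle point to this reaction with a trained classifier, and it reports no path followed from it at a DFT level. How high is the climb? The calculation gives a barrier of 71.7 kcal/mol in electronic energy at B3LYP-D3/TZVP in the gas phase (above the reactant as the data set optimised it on its own). On that height: the blind forecast of 44.0 kcal/mol for the barrier in electronic energy at B3LYP-D3/TZVP in the gas phase (above the reactant as the data set optimised it on its own) lies 27.7 kcal/mol under the calculated value. How do the two sides compare? Between them the calculation gives a reaction energy of -9.3 kcal/mol in electronic energy at B3LYP-D3/TZVP in the gas phase (between the molecules of the two sides, each as the data set optimised it on its own). And the way back? For it the calculation gives an 81.0 kcal/mol reverse barrier in electronic energy at B3LYP-D3/TZVP in the gas phase (above the product as the data set optimised it on its own).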